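`O=[S:3]1(=O)[CH2:1][CH:5]=[CH:7][C:10](C2CC2)=[CH:8][CH2:4]1`

C1-S3 and C4-S3 have to break in `O=[S:3]1(=O)[CH2:1][CH:5]=[CH:7][C:10](C2CC2)=[CH:8][CH2:4]1>>O=[S:3]=O.C1CC1/[C:10](=[CH:7]/[CH:5]=[CH2:1])[CH:8]=[CH2:4]`; which other bonds have to change?

As drawn, from left to right, this step is a cheletropic loss of sulfur dioxide from a 2,7-dihydrothiepine 1,1-dioxide to a hexa-1,3,5-triene whose middle double bond is cis along the chain.

What is the reactant? It is a seven-membered ring of six carbons and one sulfur. S3 bears two doubly bonded oxygens and stands between the methylene carbons C1 and C4. C1 is bonded to C5, and C4 is bonded to C8. The ring's two double bonds are C5-C7 and C10-C8, joined through the single bond C7-C10. C10 carries a cyclopropyl group and no hydrogen; C5, C7 and C8 each carry one hydrogen.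

What has to happen in the carbon framework once S3 is cut from both ends? C5-C7 drops to a single bond, and C10-C8 drops to a single bond. C1-C5 rises to a double bond, C7-C10 rises to a double bond, and C8-C4 rises to a double bond.

What comes out? S3 leaves with both its oxygens as `O=S=O`, and the ring is open in `[CH2:1]=[CH:5]/[CH:7]=[C:10](\[CH:8]=[CH2:4])C1CC1`, with C1 and C4 as its two methylene ends and C7-C10 as its middle double bond.

Geometries from B3LYP-D3(BJ)/def2-SVP; on them electronic energies in the gas phase, barriers from the reactant at its lowest located minimum. This step's barrier reads 20.3 kcal/mol at B3LYP-D3(BJ)/def2-SVP and 37.7 kcal/mol at ωB97M-V/def2-TZVP, a move by +17.4 kcal/mol. Of its class 109 steps are computed alike: for them that move has a median of +16.9 kcal/mol, and eight of ten lie between +16.1 kcal/mol and +17.3 kcal/mol: this step lies over the upper end of that span. For a next step computed alike expect the barrier at ωB97M-V/def2-TZVP within 0.8 kcal/mol of its barrier at B3LYP-D3(BJ)/def2-SVP plus the class's median: in the class itself that held for eight of ten or more of the steps. This step's own barriers, 20.3 kcal/mol at B3LYP-D3(BJ)/def2-SVP and 37.7 kcal/mol at ωB97M-V/def2-TZVP, differ by 17.4 kcal/mol; once the median is added the distance is 0.5 kcal/mol (the sum: 37.2 kcal/mol): within the allowance; the allowance is the greater distance from the median to an end of the span, so a step past the end nearer the median may still lie within it. This step is itself among the 109 steps counted.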